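Which bonds have to be made and which broken in `CO[C:6]([O:8][CH2:4][C:9](C(C)(C)C)=[CH2:3])=[S:5]>>CO[C:6](=[O:8])[S:5][CH2:3][C:9](C(C)(C)C)=[CH2:4]`, and how far is the barrier of this step corrected?

As drawn, from left to right, this step is a concerted [3,3] rearrangement of an O-allylic thiono compound to the S-allylic thiolo compound.

S5-C3 has to form and O8-C4 has to break. The reactant is `[CH2:3]=[C:9]([CH2:4][O:8][C:6](=[S:5])OC)C(C)(C)C`, a neutral molecule with no formal charge on any atom. In it, C6 carries a methoxy group, the sulfur S5 by a double bond, and O8 by a single bond. O8 is joined to the methylene carbon C4, and C4 to C9. C9 bears a tert-butyl group and a double bond to the terminal methylene carbon C3. C3 and C4 each carry two hydrogens, and C9 carries none. S5 and C3, the two atoms that have to be joined, are the ends of the open chain S5, C6, O8, C4, C9, C3. At the saddle point these reacting atoms form a ring of six atoms, a chair. C6-O8 rises to a double bond, and S5-C6 drops to a single bond. C4-C9 rises to a double bond, and C9-C3 drops to a single bond. What is new in the product `[CH2:4]=[C:9]([CH2:3][S:5][C:6](=[O:8])OC)C(C)(C)C` is the sulfur link: S5 now bears the methylene carbon C3, and C4 is the terminal methylene carbon of the new double bond to C9.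

Both barriers count from the reactant at its lowest located minimum, at B3LYP-D3(BJ)/def2-SVP, with geometries and harmonic frequencies of that level, as an ideal gas at 298.15 K and 1 atm; in this class one molecule passes through the saddle point. To reach a free energy of activation the electronic barrier is corrected for zero-point energy, for thermal enthalpy and, through minus the temperature times its change, for entropy. This step's barrier is 25.2 kcal/mol in electronic energy and 24.3 kcal/mol in free energy: a correction of -0.9 kcal/mol. 236 of this class's steps give a median correction of -0.9 kcal/mol; their middle four fifths span -1.6 kcal/mol to -0.1 kcal/mol; the step told here lies inside that range. With only the electronic barrier of a further step in hand: take off 0.9 kcal/mol, keep 0.8 kcal/mol as margin; at least four of five counted steps lay inside. Here: 25.2 kcal/mol less 0.9 kcal/mol leaves 24.3 kcal/mol, against 24.3 kcal/mol computed: 0.0 kcal/mol apart, inside the margin.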